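`CC(=O)/[CH:2]=[N+:1](\C)[CH2-:3].CO[CH:8]=[CH2:9]>>CO[C@@H:8]1[C@H:2](C(C)=O)[N:1](C)[CH2:3][CH2:9]1`

`CC(=O)/[CH:2]=[N+:1](\C)[CH2-:3].C[CH:8]=[CH2:9]>>CC(=O)[C@H:2]1[N:1](C)[CH2:3][CH2:9][C@H:8]1C`

One class holds both reactions shown: taken from left to right as drawn, either one is a 1,3-dipolar cycloaddition of an azomethine ylide to an alkene.

The single change between the two structures is the group on C8: a methoxy group in the methoxy member, a methyl group in the methyl member. The left-hand side of each reaction holds two molecules. One is common to both members: the azomethine ylide, in which N1 carries a methyl group, a double bond to C2 and a single bond to C3. C2 bears an acetyl group, and C3 is a methylene end with a formal negative charge, set against the formal positive charge on N1. The other molecule is the alkene, with C9 as its terminal methylene. The right-hand side of each reaction is one neutral molecule, built on a saturated five-membered ring of N1, C2, C8, C9 and C3. Two bonds form, C2-C8 and C3-C9. C8-C9 drops to a single bond, a single bond joins C2 and N1 on the right-hand side, and both formal charges are gone. No pair of atoms bonded on the left-hand side is parted on the right-hand side. On each side the changed group is bonded directly to C8, an atom whose bonds change: an alkene carbon on the left-hand side, and on the right-hand side the ring carbon bonded to C2 and C9. In the methoxy member, the oxygen of the group is the atom attached to C8.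

The same structures, those optimised at B3LYP-D3(BJ)/def2-SVP, are used at both levels; both reaction energies are defined alike: the difference between the separate, relaxed molecules of the two sides, with the left-hand side subtracted; the reaction energies compared are electronic ones, for the gas phase; a difference of 1.0 kcal/mol or less is too close to call; above that, the lower reaction energy is the more negative or less positive one. The reaction energies at M06-2X/def2-TZVP are -52.0 kcal/mol (the methoxy member) and -55.3 kcal/mol (the methyl member): the methyl member is lower in reaction energy by 3.3 kcal/mol. At ωB97M-V/def2-TZVP, -57.4 kcal/mol is computed as the reaction energy of the methoxy member, -60.0 kcal/mol as that of the methyl member; the two differ by 2.6 kcal/mol, with the methyl member the lower. The difference, the methyl member's reaction energy less the methoxy member's, is itself a reaction energy: that of a formal exchange, the methyl member's reaction run forwards and the methoxy member's run backwards. The step from M06-2X/def2-TZVP to ωB97M-V/def2-TZVP changes the reaction energy of the methoxy member by -5.4 kcal/mol and that of the methyl member by -4.7 kcal/mol; the difference was -3.3 kcal/mol and becomes -2.6 kcal/mol: a change of 0.7 kcal/mol. For this class the count runs over 603 pairs, which draw on 487 reactions: a pair's difference changes by a median of 0.3 kcal/mol, against 4.4 kcal/mol for a reaction energy alone, both as sizes; in eight pairs out of ten the change is 0.7 kcal/mol or less; a lower member can be named at M06-2X/def2-TZVP in 473 pairs: at ωB97M-V/def2-TZVP the same member is lower in 445, the other in none, and the call is too close in 28; this pair is one of the pairs counted for the class. For one more pair from the class, take the difference at ωB97M-V/def2-TZVP to be its value at M06-2X/def2-TZVP: within 0.7 kcal/mol of that value eight times out of ten; the ranking is kept in 445 of 473 ranked pairs; a difference changes by 0.3 kcal/mol in the median, a reaction energy on its own shifts by 4.4 kcal/mol: at least twice as much; the counts compare one setting with the other and give no verdict on either level. Held against that rule, this pair's difference changes by 0.7 kcal/mol, within the rule's 0.7 kcal/mol; the methyl member stays the lower member, at M06-2X/def2-TZVP and at ωB97M-V/def2-TZVP.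

How often such an estimate holds was counted on some computed cases of the class; for further cases it may hold less often.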